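Notes to self, reading the groups off `CC[C+]([CH:2]=[CH2:7])[C:4](c1ccccc1)=[CH2:6]>>CCC1=[C:4](c2ccccc2)[CH2:6][CH2:7][CH+:2]1`. C4 bears a phenyl ring and C6 is the methylene end of its double bond; C2 bears one hydrogen and C7 is the methylene end of its double bond. Between C2 and C4 stands one unlabelled carbon, the formal cation centre, and it bears an ethyl group. As drawn, from left to right, this step is a 4 pi electrocyclic ring closure of a pentadienyl cation. The reactant is a chain of five carbons, running C7, C2, cation centre, C4, C6, with a double bond at each end of the chain and the positive charge drawn on the middle carbon. That middle carbon has three carbon substituents and no hydrogen: the ethyl group, the vinyl arm C7-C2, and the arm of C4 and C6 that carries the phenyl ring. Each end of the chain is an unsubstituted methylene carbon with two hydrogens. The two arms differ one atom in from the ends: phenyl on C4, hydrogen on C2. The ethyl group stands on the middle carbon, next to both C2 and C4, and stays bonded there. One bond forms, C7-C6, between the two methylene ends. C7-C2 drops to a single bond, and C4-C6 drops to a single bond. No bond breaks, and reactant and product are isomers. The product `CCC1=[C:4](c2ccccc2)[CH2:6][CH2:7][CH+:2]1` has a ring of five carbons, closed by the new bond C7-C6. C6 and C7 are now ring methylenes. The ring double bond joins C4, still bearing the phenyl ring, to the carbon bearing ethyl, and the formal positive charge is drawn on C2, which keeps its hydrogen. Electronic energies in the gas phase, barriers from the reactant at its lowest located minimum; both levels on geometries from B3LYP-D3(BJ)/def2-SVP. Between B3LYP-D3(BJ)/def2-SVP and ωB97M-V/def2-TZVP this step's barrier moves by +0.3 kcal/mol: from 3.8 kcal/mol to 4.1 kcal/mol. Eight of ten of the 188 steps of its class computed alike show a move between -4.1 kcal/mol and -0.4 kcal/mol, with a median of -2.1 kcal/mol: this step lies over the upper end of that span. In eight of ten or more of these steps the class's median, added to the barrier at B3LYP-D3(BJ)/def2-SVP, gave the barrier at ωB97M-V/def2-TZVP to within 2.0 kcal/mol: on a next step of the class computed alike allow for that much. This step's own sum, 1.7 kcal/mol, misses its barrier at ωB97M-V/def2-TZVP by 2.4 kcal/mol: more than the allowance; taken as it is, the barrier at B3LYP-D3(BJ)/def2-SVP misses that at ωB97M-V/def2-TZVP by 0.3 kcal/mol; this step is one of the 188 steps counted.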